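`C[Si](C)(C)[CH:9]=[N+:2]=[N-:4].COC[CH:1]=[CH2:7]`

Look at the ring first. Five atoms take part: C9, N2 and N4 from `C[Si](C)(C)[CH:9]=[N+:2]=[N-:4]`, and C1 and C7 from `COC[CH:1]=[CH2:7]`. Trace them round with me: C9 to N2, N2 to N4, N4 to C7, C7 to C1, and C1 back to C9. That closed loop is what the product `COC[C@@H:1]1[C@@H:9]([Si](C)(C)C)[N:2]=[N:4][CH2:7]1` carries as its ring.

What do the drawn structures tell you? C9 bears the trimethylsilyl group and a hydrogen, and it is doubly bonded to N2, which has the formal positive charge. N4 is the terminal nitrogen with the formal negative charge. In the other partner C1 bears the methoxymethyl group and C7 is the methylene end.

Now the bonds. C9-C1 forms, and N4-C7 forms. C9-N2 drops to a single bond, and C1-C7 drops to a single bond as well. Both formal charges are gone in the product.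

That leaves you with questions that a drawing cannot answer. How high is the climb? Where on the path does the transition state lie? How far has each of the two new bonds come at that place?

You need two conventions for the walk along the path. On energies: unless something else is named, an energy here is an electronic energy at B3LYP-D3(BJ)/def2-SVP in the gas phase, and a barrier is counted from the complex of the two partners. On bonds: by bond order is meant the Wiberg bond order in the IAO basis, by charge the IAO charge.

Start near the reactant end and look at the two gaps that have to close, the one between C9 and C1 and the one between N4 and C7. In the calculation, at 25% of the stretch of the path in which the bonds change the electronic energy at B3LYP-D3(BJ)/def2-SVP in the gas phase is 13.4 kcal/mol above the complex of the two partners, with C9-C1 at 2.44 Å (bond order 0.16), N4-C7 at 2.41 Å (0.15).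

Where is the top? The computed path says that the transition state comes at 44% of the stretch of the path in which the bonds change. Its height comes out as a barrier in electronic energy above the complex of the two partners at B3LYP-D3(BJ)/def2-SVP in the gas phase that comes to 17.1 kcal/mol. On the same geometry the second method gives a barrier in electronic energy above the complex of the two partners at ωB97M-V/def2-TZVP//B3LYP-D3(BJ)/def2-SVP in the gas phase that comes to 19.5 kcal/mol.

How does that place rank? Judged by how far the bond changes have come, the transition state is early.

And the two new bonds there? Look at both ends of the ring: at the transition state, C9-C1 and N4-C7 are about equally far along. Does the path pause anywhere on its way? As the profile has it, the path runs in one stage.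

You can also ask where each new bond reaches the middle of its change. For the carbon-carbon contact, C9-C1 is half changed at 52% of the stretch of the path in which the bonds change. For the nitrogen-carbon contact, N4-C7 is half changed at 55% of that stretch.

Now go to the product end and look at the same two distances once again, this time as ring bonds: at 100% of the stretch of the path in which the bonds change the electronic energy at B3LYP-D3(BJ)/def2-SVP in the gas phase is 17.6 kcal/mol below the complex of the two partners, with C9-C1 at 1.61 Å (bond order 0.94), N4-C7 at 1.62 Å (0.92).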